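Bonds to make and break in `CCC[c:6]1[n:8][n:3][cH:1][n:5][n:11]1.[CH:9]#[CH:4]>>CCC[C@:6]12[N:8]=[N:3][C@H:1]([N:5]=[N:11]1)[CH:4]=[CH:9]2`: C6-C9 and C1-C4 form, nothing is drawn as breaking outright, and the rest is bond order.

As drawn, from left to right, this step is a Diels-Alder reaction of an azine with an alkyne.

The azine is `CCC[c:6]1[n:8][n:3][cH:1][n:5][n:11]1`, a six-membered ring running C6, N8, N3, C1, N5, N11: four nitrogens and two carbons, with the carbons opposite each other. C6 carries the propyl chain and C1 carries a hydrogen. The alkyne is `[CH:9]#[CH:4]`, plain acetylene, with one hydrogen on each of C9 and C4. The pairing is C6 with C9 and C1 with C4. In the azine ring, C6-N8, C6-N11, C1-N3 and C1-N5 each drop to a single bond, while N8-N3 and N11-N5 each rise to a double bond. C9-C4 goes from triple to double. New in the product `CCC[C@:6]12[CH:9]=[CH:4][C@H:1]([N:3]=[N:8]1)[N:5]=[N:11]2` is a bicyclic cage: C6 and C1 are bridgeheads linked by three two-atom bridges, N8-N3, N11-N5 and C9-C4. C6 now bears the propyl chain and three cage bonds, C1 a hydrogen and three cage bonds, and C9 and C4 a hydrogen each.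

Geometries from B3LYP-D3(BJ)/def2-SVP; on them electronic energies in the gas phase, barriers from the separated molecules. From M06-2X/def2-TZVP to ωB97M-V/def2-TZVP this step's barrier goes from 17.5 kcal/mol to 17.9 kcal/mol: by +0.4 kcal/mol. The median move among 182 steps of its class computed alike is -0.2 kcal/mol; between -0.7 kcal/mol and +0.2 kcal/mol fall eight of ten moves: this step lies over the upper end of that span. In the median the class hardly moves, by -0.2 kcal/mol: what matters is the allowance; what carries over to a next step computed alike is the barrier at M06-2X/def2-TZVP plus the class's median, with an allowance of 0.5 kcal/mol, as an estimate of the barrier at ωB97M-V/def2-TZVP: in the class itself that held for eight of ten or more of the steps. With no median added, this step's two barriers, 17.5 kcal/mol and 17.9 kcal/mol, are 0.4 kcal/mol apart; the sum with the median, 17.3 kcal/mol, is 0.6 kcal/mol off, outside the allowance; on this step the median added makes the miss larger, not smaller. This step belongs to the 182 steps counted.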